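Which groups sit at the reacting atoms? The step as drawn is `Clc1ccc(-[c:7]2[cH:8]cc[c:5]([O:6][CH2:1][CH:11]=[CH2:3])[cH:2]2)cc1>>Clc1ccc([C:7]2=[CH:8]C=C[C:5](=[O:6])[C@@H:2]2[CH2:3][CH:11]=[CH2:1])cc1`. On the central benzene ring, C5 bears the oxygen O6, and O6 carries an allyl group: C1 is the methylene bound to O6, C11 is the next carbon, and C3 is the terminal methylene, joined to C11 by a double bond. C2 is a ring carbon with one hydrogen and a neighbour of C5. Its other ring neighbour, C7, bears the chlorophenyl group, and C8, the next ring carbon along from C7, carries one hydrogen. C2 lies between the carbon that bears the oxygen and the carbon that bears the chlorophenyl group.

Where does the allyl chain stand in the product? It is bound to the ring at C2 and no longer to oxygen. C2-C3 is the new bond, and O6-C1 breaks. C3 is now the methylene on the ring, and C1 is the terminal carbon of the chain: C1-C11 rises to a double bond, and C11-C3 drops to a single bond.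

What becomes of the ring? C5-O6 rises to a double bond, the carbonyl of a ketone. C2-C5 and C7-C2 drop to single bonds, and C8-C7 rises to a double bond. C2 keeps its hydrogen and is now a saturated stereocentre that bears the allyl group. The benzene ring has become a cyclohexadienone with the chlorophenyl group on C7, and the chlorophenyl ring itself is drawn the same on both sides.

What shape do the reacting atoms take at the saddle point? In the calculation, C2, C3, C11, C1, O6 and C5 form a six-membered ring there, in a chair, and C7 and C8 stand outside that ring.

How high is this saddle point?

No structure was relaxed in a solvent: each number there rests on single points at the gas-phase geometries and is set against the gas phase; energies are electronic, at B3LYP-D3(BJ)/def2-SVP, the barrier counted from the minimum at the reactant end of the path; 0.5 kcal/mol or less counts as about the same. The calculation finds a barrier of 32.8 kcal/mol in the gas phase for this step. Acetonitrile lowers the barrier by 1.7 kcal/mol in the conductor-like model and lowers it by 1.0 kcal/mol in SMD. Toluene lowers the barrier by 0.9 kcal/mol in the conductor-like model and lowers it by 0.4 kcal/mol in SMD: the second counts as about the same as in the gas phase. In the conductor-like model the barrier comes out 0.8 kcal/mol lower in acetonitrile than in toluene.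

The charges are IAO charges. The labelled atoms are the allyl carbons C1, C11 and C3, the oxygen O6 and the ring carbons C2, C5, C7 and C8, and the bonds that change at them are C2-C3, O6-C1, C5-O6, C1-C11, C2-C5, C11-C3, C7-C2 and C8-C7. The labelled atoms bear 0.20 e more charge, whatever its sign, at the transition state than at the reactant end of the path. Of every 100 steps computed alike whose labelled atoms bear over 0.10 e more charge, signs aside, at the transition state, acetonitrile in the conductor-like model lowers the barrier in 64, leaves it about the same in 20 and raises it in 16: this step is one of the 64 with the lower barrier; in SMD acetonitrile lowers this step's barrier.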